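`C[S@@:9](=[O:2])[S:6][CH2:5]c1cccc(Cl)c1`

How high is the barrier of this step, and what margin do I keep on a further step of its class?

Start with the ring of atoms in which the bonds change: at the saddle point it is made up of five reacting atoms, H5, O2, S9, S6 and C5. They belong to this reaction: `C[S@@:9](=[O:2])[S:6][CH2:5]c1cccc(Cl)c1>>C[S:9][OH:2].Clc1cccc([CH:5]=[S:6])c1`. The step drawn here, read from left to right, is a syn elimination of a thiosulfinate over five centres, giving a thiocarbonyl compound and a sulfenic acid.

Take the reactant, `C[S@@:9](=[O:2])[S:6][CH2:5]c1cccc(Cl)c1`, one atom at a time. S9 is a stereocentre as drawn, and it carries a methyl group, the oxygen O2 through a drawn double bond, and the sulfur S6. S6 links S9 to C5, a methylene carbon that carries H5, a second hydrogen and a phenyl group with chlorine in the meta position.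

Now the changes. The C5-H5 bond breaks, and the S6-S9 bond breaks too, which parts the molecule in two. On one side the H5-O2 bond forms and S9-O2 drops to a single bond, giving the sulfenic acid `CSO`. On the other side C5-S6 rises to a double bond, giving the thiocarbonyl compound `[S:6]=[CH:5]c1cccc(Cl)c1`, in which C5 now bears one hydrogen.

In this class one molecule passes through the saddle point; its barriers here are measured from the reactant at its lowest located minimum, at B3LYP-D3(BJ)/def2-SVP, on that level's own geometries and harmonic frequencies, the gas ideal at 1 atm, 298.15 K. To reach a free energy of activation the electronic barrier is corrected for zero-point energy, for thermal enthalpy and, through minus the temperature times its change, for entropy. -3.4 kcal/mol: that is the correction of this step, whose barrier is 14.8 kcal/mol in electronic energy and 11.4 kcal/mol in free energy. Counted over 32 of the class's steps, the correction has a median of -3.3 kcal/mol; the middle four fifths reach from -3.8 kcal/mol to -2.8 kcal/mol; the step told here lies inside that range. With only the electronic barrier of a further step in hand: take off 3.3 kcal/mol, keep 0.5 kcal/mol as margin; at least four of five counted steps lay inside. Here: 14.8 kcal/mol less 3.3 kcal/mol leaves 11.5 kcal/mol, against 11.4 kcal/mol computed: 0.1 kcal/mol apart, inside the margin. A basis as small as def2-SVP describes oxidised sulfur poorly. With the geometries unchanged, a better level, ωB97M-V/def2-TZVP, gives this step an electronic barrier of 25.2 kcal/mol.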